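`COc1ccccc1[N+:4]([CH-:9][CH:3]=[CH2:5])=[CH2:2]`

On N4 of the reactant `COc1ccccc1[N+:4]([CH-:9][CH:3]=[CH2:5])=[CH2:2]` sit three groups: a phenyl ring with a methoxy group ortho to N4, the methylene end C2, joined to N4 by a double bond as drawn, and C9. N4 bears the formal positive charge and C9 the formal negative charge. C9 has one hydrogen and carries a vinyl group, in which C3 has one hydrogen and is double-bonded to the methylene end C5. C2 and C5 each bear two hydrogens and no substituent. The product is `COc1ccccc1[N:4]1[CH:9]=[CH:3][CH2:5][CH2:2]1`, with a five-membered ring made of N4, C9, C3, C5 and C2. The step drawn here, read from left to right, is a 1,5-electrocyclisation of a C-vinyl azomethine ylide. C2-C5 forms and closes that ring between the two methylene ends. N4-C2 drops to a single bond, C3-C5 drops to a single bond, and C9-C3 rises to a double bond. The product carries neither of the formal charges drawn on N4 and C9. Each barrier stands above the reactant at its lowest located minimum; barriers are told in electronic energy, at B3LYP-D3(BJ)/def2-SVP; every structure stays as optimised in the gas phase; a solvent model changes the energy alone. From a conductor-like polarizable continuum model of acetonitrile to the SMD (solvation model based on density) continuum model of acetonitrile this step's barrier goes from 10.1 kcal/mol to 9.4 kcal/mol; that makes a shift of -0.7 kcal/mol. Looking at all 169 counted steps of this class, the same change of model shifts the barrier by -0.5 kcal/mol in the median, and by -0.6 kcal/mol to -0.3 kcal/mol in eight of ten; this step, itself counted, lies below that span. For a further step that belongs to this class, its barrier in the conductor-like model of acetonitrile less 0.5 kcal/mol stands for the one in the SMD model of acetonitrile, the margin being 0.2 kcal/mol, the span's greatest distance from the median; the margin takes up the spread of the shift: how near a continuum model comes to a real solvent is another matter. For the step at hand, 10.1 kcal/mol less 0.5 kcal/mol gives 9.6 kcal/mol; the barrier computed in the SMD model of acetonitrile is 9.4 kcal/mol, a distance of 0.2 kcal/mol, inside the margin; the barrier in the conductor-like model of acetonitrile, left as it is, lies 0.7 kcal/mol from the value computed in the SMD model of acetonitrile; the margin goes by the span's longer side, so a step past the end that lies nearer the median may still be inside it.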